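`FC(F)(F)c1ccc(C[C:7]#[CH:8])cc1.C[S:2][OH:4]`

Note to self on what "the barrier" means for one saddle point. Start with the drawing. The alkyne is terminal: C8 carries a hydrogen, and C7 carries a methylene group that leads to a benzene ring with a trifluoromethyl group para to it. In the partner, S2 bears a methyl group and O4, and O4 bears H4. The reaction as drawn is `FC(F)(F)c1ccc(C[C:7]#[CH:8])cc1.C[S:2][OH:4]>>C[S@@:2]([C:7](Cc1ccc(C(F)(F)F)cc1)=[CH2:8])=[O:4]`.

The step drawn here, read from left to right, is a syn addition of a sulfenic acid to an alkyne over five centres, giving the vinyl sulfoxide.

Reading the two sides against each other, two bonds form, C8-H4 and C7-S2, and one breaks, O4-H4. So H4 ends on C8, and S2 ends on C7, the alkyne carbon next to the methylene group. O4 stays on S2 as the sulfoxide oxygen.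

Now the open questions. How high is the climb from the complex to the saddle point? What happens to that number when the kind of energy changes, when the method changes, when the medium changes? And where does the step end up?

As a convention, what follows is electronic energy at ωB97M-V/def2-TZVP on geometries from B3LYP-D3(BJ)/def2-SVP in the gas phase wherever nothing else is named, with each barrier counted from the complex of the two partners. For the saddle point of this step, the calculation finds a 19.0 kcal/mol barrier at ωB97M-V/def2-TZVP//B3LYP-D3(BJ)/def2-SVP in the gas phase, in electronic energy, above the complex of the two partners.

Next, the kinds of energy, one at a time, starting with zero-point energy. Zero-point energy is the vibrational energy a molecule keeps even in its lowest vibrational state. Including it, the same saddle point carries a 16.7 kcal/mol barrier at ωB97M-V/def2-TZVP//B3LYP-D3(BJ)/def2-SVP in the gas phase, in electronic energy with zero-point energy, above the complex of the two partners. Enthalpy brings a 15.6 kcal/mol barrier at ωB97M-V/def2-TZVP//B3LYP-D3(BJ)/def2-SVP in the gas phase, in enthalpy, above the complex of the two partners. Free energy comes out as an 18.9 kcal/mol barrier at ωB97M-V/def2-TZVP//B3LYP-D3(BJ)/def2-SVP in the gas phase, in free energy (harmonic, 1 atm), above the complex of the two partners, and the other standard state gives an 18.9 kcal/mol barrier at ωB97M-V/def2-TZVP//B3LYP-D3(BJ)/def2-SVP in the gas phase, in free energy (harmonic, 1 M), above the complex of the two partners. Treating the low modes after Grimme leads to an 18.2 kcal/mol barrier at ωB97M-V/def2-TZVP//B3LYP-D3(BJ)/def2-SVP in the gas phase, in free energy (low modes after Grimme, 1 atm), above the complex of the two partners, and the other standard state gives an 18.2 kcal/mol barrier at ωB97M-V/def2-TZVP//B3LYP-D3(BJ)/def2-SVP in the gas phase, in free energy (low modes after Grimme, 1 M), above the complex of the two partners.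

Now the structures stay put and the method alone changes. Side by side, keeping the structures of the saddle point and of the minima on both sides as B3LYP-D3(BJ)/def2-SVP gave them, the barrier in electronic energy above the complex of the two partners in the gas phase is 15.4 kcal/mol at B3LYP-D3(BJ)/def2-SVP, 16.9 kcal/mol at B3LYP/6-31G(d), 12.4 kcal/mol at PBE0-D3(BJ)/def2-SVP, 21.7 kcal/mol at ωB97X-D/6-311+G(d,p) and 19.0 kcal/mol at ωB97M-V/def2-TZVP. Then each change, counted against the method that supplied the geometries. First, in electronic energy in the gas phase, the change from B3LYP-D3(BJ)/def2-SVP to B3LYP/6-31G(d)//B3LYP-D3(BJ)/def2-SVP raises the barrier, counted from the complex of the two partners, by 1.5 kcal/mol. Next, in electronic energy in the gas phase, the change from B3LYP-D3(BJ)/def2-SVP to PBE0-D3(BJ)/def2-SVP//B3LYP-D3(BJ)/def2-SVP lowers the barrier, counted from the complex of the two partners, by 3.0 kcal/mol. Finally, in electronic energy in the gas phase, the change from B3LYP-D3(BJ)/def2-SVP to ωB97X-D/6-311+G(d,p)//B3LYP-D3(BJ)/def2-SVP raises the barrier, counted from the complex of the two partners, by 6.3 kcal/mol.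

Last comes the medium, with two solvents and two continuum models for each. For the polar pair, the barrier, counted from the complex of the two partners, moves by 0.8 kcal/mol, which counts as about the same, on the way from the gas phase into a conductor-like polarizable continuum model of acetonitrile, at B3LYP-D3(BJ)/def2-SVP, in electronic energy, and the barrier, counted from the complex of the two partners, moves by 0.7 kcal/mol, which counts as about the same, on the way from the gas phase into the SMD (solvation model based on density) continuum model of acetonitrile, at B3LYP-D3(BJ)/def2-SVP, in electronic energy. For the other pair, the barrier, counted from the complex of the two partners, moves by 0.5 kcal/mol, which counts as about the same, on the way from the gas phase into a conductor-like polarizable continuum model of toluene, at B3LYP-D3(BJ)/def2-SVP, in electronic energy, and the barrier, counted from the complex of the two partners, moves by 0.4 kcal/mol, which counts as about the same, on the way from the gas phase into the SMD (solvation model based on density) continuum model of toluene, at B3LYP-D3(BJ)/def2-SVP, in electronic energy.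

Where does the step end up? The path shows a -16.3 kcal/mol reaction energy at B3LYP-D3(BJ)/def2-SVP in the gas phase, in electronic energy, between the minima at the two ends of the path. The step ends with a -23.5 kcal/mol reaction energy at ωB97M-V/def2-TZVP//B3LYP-D3(BJ)/def2-SVP in the gas phase, in electronic energy, between the minima at the two ends of the path.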